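Look at `O=[C:4]1C[C:2](O)=[CH:9][O:1]1>>O=[C:4]1C[C@:2]1(O)[CH:9]=[O:1]`: the bond to be made is C4-C2, and the bond to be broken is C4-O1. This step is classed by the bonds that change in it: a carbon-carbon bond forms, a carbon-oxygen bond breaks, a carbon-oxygen single bond becomes a double bond and a carbon-carbon double bond becomes a single bond; the other members are steps that start from one molecule, taken from a public data set and computed anew, that share this pattern. The sorting looks at the changing bonds and at which of them share an atom, at nothing beyond in the molecule; the members hold up to 10 non-hydrogen atoms.

What is the molecule on the left? It is a five-membered ring ester. O1 is the ring oxygen, and C4 is the carbonyl carbon bonded to it. A methylene group links C4 to C2. C2 bears a hydroxyl group and a double bond to C9, and C9 carries one hydrogen and is bonded to O1. O1 therefore stands between two carbons, C4 and C9.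

Which atoms react? They are C4, C2, C9 and O1, and at the saddle point they form a ring of four atoms. C4 and C2 share the methylene group as a neighbour, so the new C4-C2 bond closes a three-membered ring with it. As C4-O1 breaks, C9-O1 rises to a double bond and C2-C9 drops to a single bond.

What is new on the right? The product is a cyclopropanone: C4 keeps its carbonyl oxygen and now bears C2 as a ring partner. C2, a stereocentre as drawn, now bears the hydroxyl group and a formyl group, made up of C9 and O1.

Both barriers count from the minimum at the reactant end of the path, at B3LYP-D3(BJ)/def2-SVP in the gas phase, with geometries and harmonic frequencies of that level; in this class one molecule passes through the saddle point. A barrier with zero-point energy is the electronic barrier plus the change in the energy that vibrations retain at absolute zero. This step has an electronic barrier of 56.5 kcal/mol; with zero-point energy it stands at 53.5 kcal/mol: a correction of -3.0 kcal/mol. 79 of this class's steps give a median correction of -2.3 kcal/mol; their middle four fifths span -3.1 kcal/mol to -1.4 kcal/mol; the step told here lies inside that range. Taking 2.3 kcal/mol off the electronic barrier of each of these steps gave the one with zero-point energy to within 0.9 kcal/mol in at least four cases in five: the margin to keep. 56.5 kcal/mol less 2.3 kcal/mol leaves 54.2 kcal/mol; computed: 53.5 kcal/mol; the gap, 0.7 kcal/mol, lies inside the margin.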